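How does this open chain close up into two rings, and what does the calculation tell us about the way there?

Let's read the drawing together, because much of the answer starts there. Here is the step as drawn: `CCC[C:4](COC/[CH:1]=[CH:8]/[CH:9]=[CH2:3])=[CH2:6]>>CCC[C@@:4]12COC[C@H:1]1[CH:8]=[CH:9][CH2:3][CH2:6]2`. Look at what sits on the reacting atoms. C4 carries a propyl group and is double-bonded to C6, a methylene carbon with nothing else on it. C4 also carries a tether: a methylene group, then the oxygen, then a second methylene group. That tether ends on C1, which has one hydrogen. C1 is one end of a diene that runs through C8 and C9 to C3, and C3 is a terminal methylene carbon.

Now compare the two sides. Two bonds form: C3-C6 and C1-C4. C9-C8 rises to a double bond. C3-C9, C8-C1 and C6-C4 each drop to a single bond. The product as drawn has a five-membered ring with the oxygen in it, fused to a six-membered ring with one double bond. The propyl group stays on C4, and C1 keeps its hydrogen.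

The step drawn here, read from left to right, is an intramolecular Diels-Alder reaction.

The drawing gives us no numbers, so three things stay open, and we will ask each one when the path reaches it. A note on reading the numbers: unless the sentence names something else, read every energy as electronic energy at B3LYP-D3(BJ)/def2-SVP in the gas phase and every barrier as measured from the minimum at the reactant end of the path. Bond orders are Wiberg bond orders in the IAO basis and charges are IAO charges.

Begin with the atom pairs C3 with C6 and C1 with C4: at 2% of the stretch of the path in which the bonds change, the electronic energy at B3LYP-D3(BJ)/def2-SVP in the gas phase is 8.7 kcal/mol above the minimum at the reactant end of the path, with C3-C6 at 2.84 Å (bond order 0.05), C1-C4 at 2.63 Å (0.05).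

Where does the transition state lie? The transition state lies at 49% of the stretch of the path in which the bonds change.

How high does it stand? The calculation gives a barrier of 18.9 kcal/mol in electronic energy above the minimum at the reactant end of the path at B3LYP-D3(BJ)/def2-SVP in the gas phase. Beside it stands a barrier of 23.2 kcal/mol in electronic energy above the minimum at the reactant end of the path at ωB97M-V/def2-TZVP//B3LYP-D3(BJ)/def2-SVP in the gas phase.

How far have the two forming bonds come at that point, and is the transition state early or late? At the transition state the two forming bonds stand, on average, at 36% of their change in bond order; under 40% counts as early and over 60% as late, so it is early; the per cent of the stretch measures something else, the place on the way.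

The path has a single stage. The ring fusion at the saddle point is trans: the two atoms that lie in neither ring, on the carbons of the reacting bond where the rings meet, are on opposite sides of that bond.

Now look again at C3-C6 and C1-C4: at 75% of the stretch of the path in which the bonds change, the electronic energy at B3LYP-D3(BJ)/def2-SVP in the gas phase is 5.4 kcal/mol above the minimum at the reactant end of the path, with C3-C6 at 1.91 Å (bond order 0.82), C1-C4 at 1.96 Å (0.70).

The path goes on beyond the point at 75% of that stretch: the energy there is still 37.7 kcal/mol above the minimum at the product end of the path. For the whole step there is a -32.3 kcal/mol reaction energy in electronic energy between the minima at the two ends of the path at B3LYP-D3(BJ)/def2-SVP in the gas phase.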